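Notes on `C[C:9](C)=[N:5][CH:2](C)[CH3:1]>>C[C:9](C)=[N+:5]([CH3:1])[CH-:2]C`: C1-N5 has to form, and C2-C1 has to break. In this step, as in every member of its class, a carbon-nitrogen bond forms and a carbon-carbon bond breaks; the members are steps that start from one molecule, all from two public data sets and recomputed here. For the class it counts which bonds change and which of them share an atom, nothing else in the molecule; no member has more than 10 non-hydrogen atoms.

Now the molecule itself. The reactant is a neutral imine of six carbons and one nitrogen, and its labelled atoms make a chain: C1 to C2 to N5 to C9. C9 is the imine carbon, carrying two methyl groups and a double bond to N5. N5 has a single bond to C2 as its other link and bears no formal charge. C2 carries one hydrogen, one unlabelled methyl group and another methyl group, whose carbon is C1. In this one step C2-C1 breaks and C1-N5 forms, with C1 as the atom that changes partner. What is new in the product is the methyl group on N5: N5 now has three carbon neighbours and a formal positive charge, and C2, left with its hydrogen and its unlabelled methyl group, has a formal negative charge. The two charges sit on neighbouring atoms, and the molecule as a whole is neutral. At the saddle point C1, C2 and N5 form a ring, and C9 lies outside it.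

The two barriers are taken from the minimum at the reactant end of the path; one level serves throughout, B3LYP-D3(BJ)/def2-SVP, for geometries and harmonic frequencies too; free energies are for an ideal gas at 1 atm, 298.15 K; in this class one molecule passes through the saddle point. The Gibbs free energy of activation is the electronic barrier plus the changes in zero-point energy and thermal enthalpy, plus the entropy term, which is minus the temperature times the change in entropy. This step's barrier goes from 92.2 kcal/mol in electronic energy to 89.7 kcal/mol in free energy: by -2.5 kcal/mol. Four in five of 250 counted steps of the class show a correction from -3.3 kcal/mol to -1.3 kcal/mol, median -2.0 kcal/mol; this step's correction lies inside that range. On a further step of the class take 2.0 kcal/mol off the electronic barrier and keep a margin of 1.3 kcal/mol: that held in at least four of five counted steps. The rule's answer for this step is 90.2 kcal/mol, the calculated barrier 89.7 kcal/mol; they part by 0.5 kcal/mol: inside the margin.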